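In `C[n:7]1[n:6][c:2](-c2ccc(F)cc2)[o:1][c:4]1=O`, a methyl group sits on N7 and a para-fluorophenyl group sits on C2. Neither N6 nor O1 carries a substituent: N6 stands between C2 and N7, and O1 stands between C2 and C4. C4 closes the ring between O1 and N7 and carries a carbonyl oxygen outside the ring. None of these ring atoms bears a hydrogen, and the reactant is drawn without formal charges. The ring as drawn has five members: two nitrogens, two carbons and one oxygen. The whole reaction reads `C[n:7]1[n:6][c:2](-c2ccc(F)cc2)[o:1][c:4]1=O>>C[N-:7][N+:6]#[C:2]c1ccc(F)cc1.O=[C:4]=[O:1]`. As drawn, from left to right, this step is a loss of carbon dioxide from a 1,3,4-oxadiazol-2(3H)-one to a nitrile imine.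

Two bonds of the ring break in this step, C2-O1 and N7-C4. Breaking both opens the ring and divides the one molecule into two pieces. One piece holds C4, O1 and the carbonyl oxygen. C4-O1 rises to a double bond, and C4 now bears two doubly bound oxygens as carbon dioxide. The other piece is an open chain of C2, N6 and N7, with no ring left in it apart from the para-fluorophenyl group. C2-N6 is drawn in that chain as a triple bond. N6 now bears a positive formal charge and N7 a negative one, so the nitrile imine is neutral overall, and C2 bears only the para-fluorophenyl group beside N6.

Both barriers are electronic energies in the gas phase, counted from the reactant at its lowest located minimum, on geometries from B3LYP-D3(BJ)/def2-SVP. +0.1 kcal/mol: by so much this step's barrier moves from B3LYP/def2-SVP, 54.8 kcal/mol, to B3LYP-D3(BJ)/def2-SVP, 54.9 kcal/mol. Eight of ten of the 83 steps of its class computed alike show a move between -0.2 kcal/mol and +0.2 kcal/mol, with a median of +0.1 kcal/mol: this step lies inside that span. The class's median move, +0.1 kcal/mol, is small: what counts on a next step of this class computed alike is the allowance: the barrier at B3LYP/def2-SVP with the median added came within 0.3 kcal/mol of the barrier at B3LYP-D3(BJ)/def2-SVP in eight of ten or more of these steps. For this step the sum is 54.9 kcal/mol and the barrier at B3LYP-D3(BJ)/def2-SVP 54.9 kcal/mol: 0.0 kcal/mol apart, within the allowance; taken as it is, the barrier at B3LYP/def2-SVP misses that at B3LYP-D3(BJ)/def2-SVP by 0.1 kcal/mol; this step is one of the 83 steps counted.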